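Question: for the step `C[CH2:4][CH2:8][C:6](O)(O)[CH:1]=O>>O[C:6](O)=[CH2:8].C[CH2:4][CH:1]=O`, how high is the barrier, how long are the two breaking bonds at the saddle point, and where between the two sides does the transition state stand?

The forecaster pictured a four-centre exchange of sigma bonds on seeing the structures. The drawn structures give the frame. In the reactant `C[CH2:4][CH2:8][C:6](O)(O)[CH:1]=O` the aldehyde carbon C1 is bonded to C6, which bears two hydroxyl groups, and C6 is bonded to C8, which is bonded to C4. In the products `O[C:6](O)=[CH2:8]` and `C[CH2:4][CH:1]=O` the formyl carbon sits on C4. So C4-C1 forms, C6-C1 breaks, C8-C4 breaks, and C6-C8 rises to a double bond. The four reacting atoms C1, C6, C8 and C4 form a ring of four at the transition state.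

The forecaster reasoned that the electrons in such a ring of four would be poorly delocalised, so the barrier should be high. The forecaster thought that the groups would moderate the cost. In the forecaster's view the two hydroxyl groups on C6 would stabilise the emerging double bond and would weaken the bond from C6 to the formyl carbon. The forecaster argued that the carbonyl group would make C1 an electrophilic migrating centre that could take up the electron pair released at C4. The forecaster judged that the product side would probably not be strongly favoured in energy, so it expected a central transition state. Both breaking bonds were expected to be stretched to about the same degree, with the bond between C8 and C4 guessed as slightly the longer one.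

Now the geometry of the saddle point. The calculation gives C4-C1 at 1.96 Å and C6-C1 at 1.68 Å and C8-C4 at 2.29 Å at the transition state. Set side by side, C8-C4 at the transition state, 2.29 Å, is longer than C6-C1, 1.68 Å.

Next comes the question of how far each bond has changed there. For what follows, the charges are IAO charges and the bond orders are of Wiberg's kind, in the IAO basis, at B3LYP-D3(BJ)/def2-SVP on the data set's geometries. The calculation gives a C4-C1 bond order of 0.51 at the transition state, a C6-C1 bond order of 0.65 and a C8-C4 bond order of 0.30. The bond within the ring that is kept shows a C6-C8 bond order of 1.11. In shares of the change: C4-C1 has made 51% of its change in bond order, C6-C1 has made 29% of its change in bond order, and C8-C4 has made 71% of its change in bond order. Of the two breaking bonds, at the transition state, C8-C4 is further along than C6-C1. For the ring as a whole, on average the three forming and breaking bonds stand at 50% of their change in bond order at the transition state. The charges on the ring atoms come out as C1 with a charge of 0.17 e, C6 with a charge of 0.38 e and C8 with a charge of -0.17 e; the fourth atom is C4 with a charge of -0.28 e.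

With the geometry in hand, the energies can be asked for. As a convention, energies are given in electronic energy at B3LYP-D3/TZVP in the gas phase, unless something else is named, and a barrier is counted from the reactant as the data set optimised it on its own. The RGD1 data set reports no path followed from this saddle point at a DFT level; it assigned the saddle point to this reaction with a trained classifier; the energies, at B3LYP-D3/TZVP, are the set's own, and the bond orders and charges are ours, at B3LYP-D3(BJ)/def2-SVP on the set's geometries. For the forward direction the calculation gives a barrier in electronic energy at B3LYP-D3/TZVP in the gas phase (above the reactant as the data set optimised it on its own) that comes to 87.7 kcal/mol. Between the two sides it gives a reaction energy of 25.6 kcal/mol in electronic energy at B3LYP-D3/TZVP in the gas phase (between the molecules of the two sides, each as the data set optimised it on its own). For the way back it gives a reverse barrier of 62.1 kcal/mol in electronic energy at B3LYP-D3/TZVP in the gas phase (above the separate products, each as the data set optimised it on its own).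

The verdicts, item by item. On the barrier: the blind forecast of 65.0 kcal/mol for the barrier in electronic energy at B3LYP-D3/TZVP in the gas phase (above the reactant as the data set optimised it on its own) lies 22.7 kcal/mol under the calculated value. On the bond from C6 to the formyl carbon: the blind forecast of 2.10 Å for C6-C1 at the transition state is 0.42 Å longer than the calculated value. On the other breaking bond: the forecast of 2.20 Å for C8-C4 is 0.09 Å shorter than the calculated value and counts as a hit. On the position of the transition state: the blind forecast that the transition state would be central holds: the transition state is central.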